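`C=C/[CH:7]=[CH:4]\[CH:3]=[CH:8]/[CH2:5]CC(C)C>>C=C[CH2:7]/[CH:4]=[CH:3]\[CH:8]=[CH:5]\CC(C)C`

`C=C/[CH:7]=[CH:4]\[CH:3]=[CH:8]/[CH2:5]c1ccoc1>>C=C[CH2:7]/[CH:4]=[CH:3]\[CH:8]=[CH:5]\c1ccoc1`

As drawn, from left to right, either reaction is a [1,5]-sigmatropic hydrogen shift.

The one change between the two structures is the group on C5: an isobutyl group in the isobutyl member, a 3-furyl group in the 3-furyl member. C5 is the atom that loses H5, and the varied group sits directly on it. Everything else in the drawing is shared. Each reactant is an open chain with three conjugated carbon-carbon double bonds in a row: a terminal vinyl group on C7, then the double bonds C4-C7 and C8-C3, then C5, a saturated carbon carrying H5, a second hydrogen and the varied group. The isobutyl group reaches C5 through its methylene carbon, and the carbon beyond that bears two methyl groups. The 3-furyl group is a furan ring bonded to C5 through a ring carbon that has no bond to the oxygen.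

In both reactions the H5-C7 bond forms and the H5-C5 bond breaks. C5-C8 rises to a double bond, C3-C4 rises to a double bond, C8-C3 drops to a single bond and C4-C7 drops to a single bond. C7 ends up as a methylene carbon between the untouched vinyl group and the new conjugated diene. Each product carries its varied group on C5, now an alkene carbon with one hydrogen.

All barriers here come from one level, B3LYP-D3(BJ)/def2-SVP, in the gas phase; both kinds of energy rest on the geometries computed at B3LYP-D3(BJ)/def2-SVP, and the harmonic frequencies are computed there too; for either member a barrier is the height above the reactant at its lowest located minimum; at 1.0 kcal/mol or less a gap counts as too close to call; a free energy here means 298.15 K and an ideal gas at 1 atm for every molecule.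

For the isobutyl member the barrier in electronic energy is 39.8 kcal/mol, for the 3-furyl member it is 36.4 kcal/mol; between the two lies a gap of 3.4 kcal/mol, the 3-furyl member being the lower.

In free energy, the isobutyl member has a barrier of 37.6 kcal/mol and the 3-furyl member one of 35.0 kcal/mol: the two lie 2.6 kcal/mol apart, and the 3-furyl member has the lower barrier.

The change from electronic energy to free energy moves the isobutyl member's barrier by -2.2 kcal/mol and the 3-furyl member's by -1.4 kcal/mol; taken as the 3-furyl member's barrier less the isobutyl member's, the gap is -3.4 kcal/mol in electronic energy and -2.6 kcal/mol in free energy, a move of 0.8 kcal/mol.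

For the 243 pairs counted in this class, which 139 reactions make up, the median size of a barrier's move is 1.7 kcal/mol, that of a gap's move 0.3 kcal/mol; 0.7 kcal/mol or less is the move of eight gaps in ten; where the gap is called in electronic energy, in 113 pairs, the order holds in free energy in 102, turns in none and is too close to call in 11; this pair is one of those counted.

With a further pair of the class in view, take the gap in electronic energy as the estimate of the gap in free energy, usually to within 0.7 kcal/mol; a single barrier is another matter: its median move, 1.7 kcal/mol, is at least twice the gap's, 0.3 kcal/mol; how true the harmonic treatment is lies outside these numbers.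

Here the gap moves by 0.8 kcal/mol, which is beyond the allowance of 0.7 kcal/mol; and the order stands: the lower barrier is the 3-furyl member's in electronic energy and in free energy.

How often such an estimate holds was counted on some computed cases of the class; for further cases it may hold less often.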